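`C[C:3](C)=[S+:2][O-:6].CC(C)(C)C[C:7]#[CH:8]`

Five atoms, C3, S2, O6, C8 and C7, make up the ring in which the bonds change in `C[C:3](C)=[S+:2][O-:6].CC(C)(C)C[C:7]#[CH:8]>>CC(C)(C)C[C:7]1=[CH:8][O:6][S:2][C:3]1(C)C`. Three of them, C3, S2 and O6, come from one molecule, a chain in which C3 is double-bonded to S2 and S2 is single-bonded to O6. As drawn, S2 carries a formal positive charge and O6 a formal negative charge. C3 bears two methyl groups and no hydrogen. The other two atoms, C7 and C8, come from the second molecule, where they are the two ends of a carbon-carbon triple bond at the terminus of the carbon chain. C8 bears one hydrogen. C7 bears a methylene group, and that methylene carries a tert-butyl group. Two bonds form, C3-C7 and O6-C8, between the ends of the three-atom chain and the ends of the triple bond. C3-S2 drops to a single bond, and C7-C8 drops to a double bond. The product has a new ring of five atoms. In it, S2 and O6 carry no formal charge, and C3 has four single bonds. The numbers of 36 reactions of our own computing, each, as drawn, a 1,3-dipolar cycloaddition of a sulfine (a thiocarbonyl oxide) to an alkyne, stand together on a card (a summary in numbers, counted over reactions of one class) of this reaction's class; they all pair a thiocarbonyl S-oxide with a terminal alkyne; of each the card counts the path that bonds the substituted carbon of the alkyne to the carbon end of the dipole. The level is ωB97M-V/def2-TZVP//B3LYP-D3(BJ)/def2-SVP in the gas phase, the energies are electronic, and a barrier counts from the separated molecules. From 17.3 kcal/mol to 25.4 kcal/mol run the middle eight tenths of the card's barriers; the median of all is 22.4 kcal/mol. Tried on its own members, each left out in turn, the median of the others misses the calculated barrier by 3.2 kcal/mol on the mean; 31% of these estimates lie within two kcal/mol. For this reaction, left out of the count, the card says 21.8 kcal/mol. This reaction's own calculation finds a barrier of 25.8 kcal/mol. That lies over the upper end of the span of the card's middle eight tenths. The estimate is 4.0 kcal/mol too low; this miss is larger than the card's mean error, 3.2 kcal/mol. At the saddle point, the card has C3-C7 between 2.26 Å and 2.40 Å in eight of ten reactions and estimates 2.32 Å; calculated: 2.31 Å; the card has O6-C8 between 1.99 Å and 2.11 Å in eight of ten reactions and estimates 2.05 Å; calculated: 2.05 Å.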